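`FC(F)(F)[C:1]#[N+:9][O-:5].COC[C:7]#[N:4]>>COC[c:7]1[o:5][n:9][c:1](C(F)(F)F)[n:4]1`

`FC(F)(F)[C:1]#[N+:9][O-:5].c1coc([C:7]#[N:4])n1>>FC(F)(F)[c:1]1[n:9][o:5][c:7](-c2ncco2)[n:4]1`

The pair shown is made of two reactions of a single class: each time, from left to right as drawn, a 1,3-dipolar cycloaddition of a nitrile oxide to a cyano group.

The methoxymethyl member and the oxazol-2-yl member share one left-hand partner, the nitrile oxide `[O-:5][N+:9]#[C:1]C(F)(F)F`, with a trifluoromethyl group on C1, a triple bond C1-N9, a positive formal charge on N9 and a negative formal charge on O5. The second partner on the left carries a cyano group, with a triple bond C7-N4: it is `COC[C:7]#[N:4]` in the methoxymethyl member and `[N:4]#[C:7]c1ncco1` in the oxazol-2-yl member. The right-hand side is a single molecule each time, `COC[c:7]1[n:4][c:1](C(F)(F)F)[n:9][o:5]1` and `FC(F)(F)[c:1]1[n:9][o:5][c:7](-c2ncco2)[n:4]1`, built on a five-membered ring of C7, O5, N9, C1 and N4 that carries no formal charges. In both reactions two bonds form, C1-N4 and O5-C7, and these close the ring. C1-N9 and N4-C7, triple on the left-hand side, stand as double bonds on the right-hand side. The one changed group is bonded directly to C7, an atom whose bonds change, on each side of each reaction. In the methoxymethyl member, a methylene carbon joins C7 and bears the methoxy oxygen, two bonds away from C7. In the oxazol-2-yl member, C7 is joined to the ring carbon between the oxazole nitrogen and oxygen, each of these also two bonds away from C7.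

Either member's reaction energy is a difference between the separate, relaxed molecules of the two sides: right-hand side less left-hand side; the four reaction energies are electronic energies, computed at B3LYP-D3(BJ)/def2-SVP; reactants and products keep their gas-phase structures, and the solvent model is applied to these in a single-point calculation; a difference of 1.0 kcal/mol or less is too close to call; above that, the lower reaction energy is the more negative or less positive one. In the gas phase the reaction energy of the methoxymethyl member is -58.3 kcal/mol and that of the oxazol-2-yl member -59.6 kcal/mol: a difference of 1.3 kcal/mol, and the oxazol-2-yl member lies lower. Taken in a conductor-like polarizable continuum model of acetonitrile, the reaction energy is -55.5 kcal/mol in the methoxymethyl member's case and -58.5 kcal/mol in the oxazol-2-yl member's; the difference comes to 3.0 kcal/mol, and the lower value belongs to the oxazol-2-yl member. The difference, the oxazol-2-yl member's reaction energy less the methoxymethyl member's, is itself a reaction energy: that of a formal exchange, the oxazol-2-yl member's reaction run forwards and the methoxymethyl member's run backwards. From the gas phase to the conductor-like model of acetonitrile, +2.8 kcal/mol is the shift of the methoxymethyl member's reaction energy and +1.1 kcal/mol that of the oxazol-2-yl member's; the difference was -1.3 kcal/mol and becomes -3.0 kcal/mol: a change of 1.7 kcal/mol. Within the class (60 counted pairs from 45 reactions), the median sizes are 3.8 kcal/mol for the shift of a reaction energy and 0.8 kcal/mol for the change of a difference; in eight pairs out of ten the change stays at 1.1 kcal/mol or less; of 39 pairs with a lower member in the gas phase, that member is still the lower in the conductor-like model of acetonitrile in 35, the other one in none, and the call is too close in 4; this pair was itself counted for the class. If a further pair from the class is to be judged, the difference in the conductor-like model of acetonitrile can be put equal to the one in the gas phase, a rule that is off by 1.1 kcal/mol or less eight times out of ten; of the 39 ranked pairs the ranking survives in 35; one reaction energy alone shifts by 3.8 kcal/mol in the median, at least double the 0.8 kcal/mol of a difference; the 1.1 kcal/mol reflects how the differences scatter, not how accurate the continuum model is. For this pair the rule is off by 1.7 kcal/mol, a miss outside the 1.1 kcal/mol that covers eight pairs in ten; the ranking is the same both times: the oxazol-2-yl member lies lower in the gas phase and in the conductor-like model of acetonitrile.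

How often such an estimate holds was counted on some computed cases of the class; for further cases it may hold less often.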